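Take the bonds that have to be made and broken in `COc1cccc([C:8]2=[C:1](C)[CH2:2][O:4][C:3](=O)[CH2:9]2)c1>>COc1cccc([C:8]([C:1](C)=[CH2:2])=[CH2:9])c1.O=[C:3]=[O:4]`: C9-C3 breaks, C2-O4 breaks, and no pair of atoms that stands apart on the left is joined on the right.

As drawn, from left to right, this step is a retro-hetero-Diels-Alder loss of carbon dioxide from a 3,6-dihydro-2-pyranone to a diene.

What are you looking at on the left? The reactant `COc1cccc([C:8]2=[C:1](C)[CH2:2][O:4][C:3](=O)[CH2:9]2)c1` is a cyclic ester with six atoms in its ring. Walk along that ring with me. C3 is the carbonyl carbon: it carries its doubly bonded oxygen and has single bonds to the ring oxygen O4 and to the methylene carbon C9. O4 links on to a second methylene carbon, C2, and C2 is bonded to C1. C1 carries a methyl group and has a double bond to C8. C8 closes the ring to C9 and carries a benzene ring with a methoxy group meta to the point of attachment.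

And on the right? You get two molecules, the diene `[CH2:2]=[C:1](C)[C:8](=[CH2:9])c1cccc(OC)c1` and carbon dioxide, `O=[C:3]=[O:4]`. Which atoms stand at the ends of the diene? C9 and C2, each a methylene carbon, with C8 and C1 between them. C9-C8 rises to a double bond. C1-C2 rises to a double bond. C8-C1 drops to a single bond. What becomes of O4? It leaves C2, and O4-C3 rises to a double bond.

As its zero a barrier has the reactant at its lowest located minimum; the barriers told here are electronic energies, all at B3LYP-D3(BJ)/def2-SVP; nothing was optimised in a solvent model: the gas-phase geometries are kept, and the energy in such a model is computed on them as they are. For this step a barrier of 34.8 kcal/mol in a conductor-like polarizable continuum model of acetonitrile stands beside one of 36.0 kcal/mol in the SMD (solvation model based on density) continuum model of acetonitrile, a shift of +1.2 kcal/mol with the change of model. Taking the 493 counted steps of the class together, the barrier shifts by a median of +0.7 kcal/mol, in eight of ten steps by +0.3 kcal/mol to +1.1 kcal/mol; this step is one of the counted; it lies above that span. For a further step that belongs to this class, the barrier in the conductor-like model of acetonitrile plus 0.7 kcal/mol serves as the estimate of the one in the SMD model of acetonitrile, plus or minus 0.4 kcal/mol, the span's greatest distance from the median; the margin tells how well the one model's barrier can stand in for the other's, nothing on either model's accuracy; with 0.4 kcal/mol of margin on 0.7 kcal/mol, eight cases of ten share the sign of the shift, while its size runs from +0.3 kcal/mol to +1.1 kcal/mol. With this step's own numbers the rule reads 34.8 kcal/mol plus 0.7 kcal/mol, or 35.5 kcal/mol, and the calculation in the SMD model of acetonitrile has 36.0 kcal/mol; the two lie 0.5 kcal/mol apart, outside the margin; the barrier in the conductor-like model of acetonitrile, left as it is, lies 1.2 kcal/mol from the value computed in the SMD model of acetonitrile.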